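Here is the problem as it is set. You are given the step `C[C@@:4]12CC[C@@H:3]([O:1]1)[CH2:6]2>>C[C:4](CC[CH:3]=[CH2:6])=[O:1]`, in which a bicyclic ether opens to one open-chain molecule. How high is the barrier above the reactant, and how long are the two breaking bonds, C4-C6 and C3-O1, at the transition state?

Bond orders (Wiberg, IAO basis) and IAO charges are ours, at B3LYP-D3(BJ)/def2-SVP on the geometries of the data set of Grambow, Pattanaik and Green, as is any energy named at that level. The saddle point and the energies at ωB97X-D3/def2-TZVP are that set's own: electronic energies in the gas phase, each side as the set optimised it. The set checked that the motion of the imaginary mode fits the bonds that change, and it reports no path followed down from the saddle point.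

Now the solution. Look at the reactant `C[C@@:4]12CC[C@@H:3]([O:1]1)[CH2:6]2`. Which atoms make up the small ring? O1, C4, C6 and C3: O1 bridges C4 and C3, and so does the methylene C6. C4 also carries the methyl group, and a chain of two carbons joins C4 to C3. In the product `C[C:4](CC[CH:3]=[CH2:6])=[O:1]` C4-C6 is lost and C3-O1 is lost. C4-O1 rises to a double bond, the ketone, and C6-C3 rises to a double bond, the terminal alkene. The four reacting atoms form a ring of four at the transition state.

What would you guess from the drawing alone? A forecaster who saw only the structures reasoned that the methyl group and the oxygen lone pairs would support whatever character develops at C4. It thought that cleaving C3-O1 would leave a poorer pair of atoms. It therefore expected the carbon-carbon bond to be the more stretched of the two and the carbon-oxygen bond to be lengthened less. The forecaster argued that opening the bicyclic core should ease the climb, and it expected a four-centre opening to remain costly all the same.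

How long are the bonds? The reactant has C4-C6 at 1.54 Å in the reactant and C3-O1 at 1.45 Å. For the saddle point the calculation gives lengths of 1.91 Å for C4-C6 and 2.11 Å for C3-O1 at the transition state. On the carbon-carbon bond: the forecast of 2.15 Å for C4-C6 is 0.24 Å longer than the calculated value. On the carbon-oxygen bond: the forecast of 1.82 Å for C3-O1 is 0.29 Å shorter than the calculated value. On the bond orders there: the bond order of C3-O1 at the transition state, 0.33, is smaller than that of C4-C6, 0.48.

How high is the climb? The calculation gives a 57.5 kcal/mol barrier above the reactant. On this height: the blind forecast of 48.0 kcal/mol for the barrier lies 9.5 kcal/mol under the calculated value. For the whole step you get a reaction energy that comes to -11.0 kcal/mol. The way back has a reverse barrier above the product that comes to 68.5 kcal/mol.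

Answer: a barrier of 57.5 kcal/mol above the reactant at ωB97X-D3/def2-TZVP; C4-C6 at 1.91 Å and C3-O1 at 2.11 Å at the transition state.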